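Question: which bonds change when this amide rearranges, how high is the barrier, and what margin belongs to a further step of the same class? In `C/[CH:6]=[C:2](/C)[C:7](=[O:5])[NH2:9]>>C[C@H:6]([C:2](C)=[C:7]=[O:5])[NH2:9]`, C6 carries a methyl group and one hydrogen and is doubly bonded to C2. C2 carries a second methyl group and C7, the carbonyl carbon of the amide group; C7 holds the oxygen O5 and the amino nitrogen N9, and N9 bears two hydrogens. In this step, as in every member of its class, a carbon-nitrogen bond forms, a carbon-nitrogen bond breaks, a carbon-carbon single bond becomes a double bond and a carbon-carbon double bond becomes a single bond; the members are steps that start from one molecule, all from two public data sets and recomputed here. In the steps of one class the same bonds change and the same ones share an atom; the members have at most 9 non-hydrogen atoms. C7-N9 breaks and N9-C6 forms: the amino group passes from the carbonyl carbon to C6, two bonds away through C2. C2-C6 drops to a single bond, and C7-C2 rises to a double bond. At the saddle point N9, C6, C2 and C7 form a ring of four atoms, and O5 lies outside it. The product is a ketene: C7 is the central carbon of the new unit, double-bonded to C2 and to O5, C2 bears a methyl group and C6, and C6 is a stereocentre bearing the amino group, a methyl group and one hydrogen. Measured from the minimum at the reactant end of the path, the two barriers share one level, B3LYP-D3(BJ)/def2-SVP in the gas phase, which also gave geometries and harmonic frequencies; in this class one molecule passes through the saddle point. The zero-point energy is the vibrational energy left at absolute zero; the saddle point's share less the starting point's is added to the electronic barrier. A correction of -1.4 kcal/mol leads from this step's barrier of 60.8 kcal/mol in electronic energy to 59.4 kcal/mol with zero-point energy. Counted over 165 of the class's steps, the correction has a median of -1.8 kcal/mol; the middle four fifths reach from -2.9 kcal/mol to -1.1 kcal/mol; the step told here lies inside that range. An estimate for a further step of the class: its electronic barrier with 1.8 kcal/mol taken off, give or take 1.1 kcal/mol; at least four counted steps in five bear that out. On this step the rule predicts 59.0 kcal/mol, the calculation finds 59.4 kcal/mol, 0.4 kcal/mol away, inside the margin.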